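What could the forecaster see, and what was hidden from it? It saw the two reactants, `N[C:6](O)=[O:2]` and `C[CH:1]=[CH2:5]`, the product `C[CH:1]1[O:2][C:6](N)(O)[CH2:5]1`, and the list of bonds that change. It saw no length, no bond order and no energy of the calculation.

The drawn structures say this much. C5-C6 forms and C1-O2 forms, so a ring of four atoms closes. C1-C5 drops to a single bond, and C6-O2 drops to a single bond. C1 carries the methyl group, C5 is the methylene end of the alkene, and C6 carries an amino group and a hydroxyl group.

How did the forecast go on from there? The forecaster reasoned that a closure of two double bonds into a four-membered ring is electronically disfavoured. It reasoned that the two groups on C6 mute that carbon as an electrophile. The forecaster pictured C6 attacking C5, with positive character left on C1, where the methyl group would steady it. It therefore expected C5-C6 to be the shorter of the two forming bonds at the transition state, and it expected C1-O2 to stay somewhat longer. The forecaster judged that the product would offer only a weak pull. The barrier should then be high, it argued, and the transition state should be central.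

What has to be known to test this? To begin with, the geometry of the four-membered ring. The calculation gives C5-C6 at 2.02 Å and C1-O2 at 1.92 Å at the transition state. The guess that C5-C6 would be the shorter forming bond did not hold.

Next, how far has each bond changed? A convention is needed here: bond orders are Wiberg bond orders in the IAO basis and charges are IAO charges, at B3LYP-D3(BJ)/def2-SVP on the data set's geometries. On the two forming bonds: C5-C6 stands at 43% of its change in bond order at the transition state, and C1-O2 stands at 40% of its change in bond order. Set side by side, the bond order of C5-C6 at the transition state, 0.41, and that of C1-O2, 0.37, are about the same. For the two former double bonds the calculation gives a bond order of 1.26 for C1-C5 at the transition state and a bond order of 1.17 for C6-O2. A single figure for the evenness of the changes in the forming bonds is a synchronicity of 0.96 at the transition state.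

Where does the charge sit in the ring? The calculation gives C5 with a charge of -0.48 e at the transition state and C1 with a charge of 0.11 e on the alkene side. On the carbonyl side it gives O2 with a charge of -0.61 e and C6 with a charge of 0.60 e.

Now the energies, and with them the question of what they mean: unless something else is named, an energy here is an electronic energy at B3LYP-D3/TZVP in the gas phase, and a barrier is counted from the separate reactants, each as the data set optimised it on its own. The energies are the RGD1 data set's own, at B3LYP-D3/TZVP; the set assigned the saddle point to this reaction with a trained classifier and reports no path followed from it at a DFT level; bond orders and charges are ours, at B3LYP-D3(BJ)/def2-SVP on the data set's geometries. How high is the climb? The calculation gives a 53.7 kcal/mol barrier in electronic energy at B3LYP-D3/TZVP in the gas phase (above the separate reactants, each as the data set optimised it on its own). What does the ring closure itself cost or return? The calculation gives a reaction energy of 12.6 kcal/mol in electronic energy at B3LYP-D3/TZVP in the gas phase (between the molecules of the two sides, each as the data set optimised it on its own). For the way back it gives a reverse barrier of 41.2 kcal/mol in electronic energy at B3LYP-D3/TZVP in the gas phase (above the product as the data set optimised it on its own).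

That leaves the verdicts, item by item. On the carbon-carbon distance: the blind forecast of 1.97 Å for C5-C6 at the transition state came out 0.05 Å too short, which counts as a hit. On the carbon-oxygen distance: the forecast of 2.10 Å for C1-O2 came out 0.18 Å too long. On the position of the saddle point: the blind forecast that the transition state would be central holds: the saddle point is central. On the height: the blind forecast of 48.0 kcal/mol for the barrier in electronic energy at B3LYP-D3/TZVP in the gas phase (above the separate reactants, each as the data set optimised it on its own) came out 5.7 kcal/mol too low. A second calculation, at the more reliable ωB97M-V/def2-TZVP//B3LYP-D3(BJ)/def2-SVP and with each molecule at its lowest located minimum, gives this step a forward barrier of 61.5 kcal/mol.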